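`O=[C:6]([N:5]=[N+:8]=[N-:2])[C:1]1(c2ccccc2Cl)CC1>>[N:2]#[N:8].O=[C:6]=[N:5][C:1]1(c2ccccc2Cl)CC1`

`O=[C:6]([N:5]=[N+:8]=[N-:2])[C:1]1(c2cc(F)cc(F)c2)CC1>>[N:2]#[N:8].O=[C:6]=[N:5][C:1]1(c2cc(F)cc(F)c2)CC1`

Each of the two reactions drawn here, read from left to right, is a Curtius rearrangement.

The single change between the two structures is on the benzene ring attached to C1. The 2-chlorophenyl member carries one chlorine on that ring, at the carbon next to the ring carbon bonded to C1. The 3,5-difluorophenyl member carries two fluorines, at ring positions three and five, counted from that same ring carbon. The rest of the drawing is shared, and the atom labels run the same way in both.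

Each reactant is an acyl azide. C6 is the carbonyl carbon; it is bonded to its oxygen, to C1 and to N5, and N5 starts the chain of three nitrogens N5, N8 and N2. C1 belongs to a three-membered ring, closed by two methylene carbons, and it also carries the substituted benzene ring.

In both reactions two bonds break and one forms: N5-N8 breaks, C1-C6 breaks and C1-N5 forms. C6-N5 rises to a double bond. The changed group sits on C1, an atom that loses one bond and gains another, and the halogens stand on the benzene ring, off the reacting atoms.

Each reaction gives two products. N2 and N8 leave as nitrogen gas, joined by a triple bond. The other product is an isocyanate, in which N5 links C6 to C1, and C1 still carries the three-membered ring and the substituted benzene ring.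

At 1.0 kcal/mol or less a gap counts as too close to call; the zero of both barriers is the reactant at its lowest located minimum; each structure is the one optimised in the gas phase, with the solvent model added by a single-point calculation; all barriers here are electronic energies from one level, B3LYP-D3(BJ)/def2-SVP.

In the gas phase, the 2-chlorophenyl member has a barrier of 40.0 kcal/mol and the 3,5-difluorophenyl member one of 38.5 kcal/mol; between the two lies a gap of 1.5 kcal/mol, the 3,5-difluorophenyl member being the lower.

In a conductor-like polarizable continuum model of toluene the barrier is 39.2 kcal/mol for the 2-chlorophenyl member and 38.0 kcal/mol for the 3,5-difluorophenyl member; the gap is 1.2 kcal/mol, and the lower barrier is the 3,5-difluorophenyl member's.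

The 2-chlorophenyl member's barrier moves by -0.8 kcal/mol from the gas phase to the conductor-like model of toluene, the 3,5-difluorophenyl member's by -0.5 kcal/mol; taken as the 3,5-difluorophenyl member's barrier less the 2-chlorophenyl member's, the gap is -1.5 kcal/mol in the gas phase and -1.2 kcal/mol in the conductor-like model of toluene, a move of 0.3 kcal/mol.

For the 238 pairs counted in this class, which 183 reactions make up, a gap moves by 0.1 kcal/mol in the median where a barrier moves by 0.8 kcal/mol (sizes alone), and by 0.3 kcal/mol or less in eight pairs of ten; 100 of the pairs have a gap that is called in the gas phase: in the conductor-like model of toluene the order is kept in 91 of these, turned round in none and too close to call in 9; this pair is among those counted.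

Where a further pair of the class comes in, take the gap in the gas phase as the estimate of the gap in the conductor-like model of toluene, usually to within 0.3 kcal/mol; against a gap's 0.1 kcal/mol, a barrier's own median move is 0.8 kcal/mol: twice as much or more; these numbers are on the change of medium alone, not on how true the continuum model is.

This pair's own move of the gap, 0.3 kcal/mol, lies within the 0.3 kcal/mol that covers eight cases of ten; the 3,5-difluorophenyl member has the lower barrier in the gas phase and in the conductor-like model of toluene alike: the order holds.

How often such an estimate holds was counted on some computed cases of the class; for further cases it may hold less often.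

B3LYP-D3(BJ)/def2-SVP puts the gas-phase barriers too high: on the same geometries ωB97M-V/def2-TZVP gives 32.2 kcal/mol for the 2-chlorophenyl member and 30.7 kcal/mol for the 3,5-difluorophenyl member.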